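A: Here is the step, from start to end: `[Pd+:3]<-1(<-[n:4]2ccccc2C2=[N:1]1C(CO2)(C)C)[CH2:5][CH2:6]c1ccc(Cn2ccs/c2=N\C#N)cn1>>[PdH+:3]<-1<-2(<-[CH:6](c3ccc(cn3)Cn3ccs/c3=N\C#N)=[CH2:5]1)<-[N:1]1C(C)(C)COC=1c1cccc[n:4]21` Behind energies and structures stands OrbMol v2 (a neural network potential).

B: Begin at the far end of the chain. A cyano group sits on an imine nitrogen, and that nitrogen hangs from a ring holding sulfur and nitrogen.

A: The ring nitrogen carries a methylene, which leads to a carbon of a pyridine ring. Further round that ring, on the carbon beside its nitrogen, sits C6.

B: C6 carries H6 and is bonded to C5, a methylene, and C5 is bonded to Pd3. That brings us to the metal.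

A: What else sits on Pd3?

B: N4 belongs to a second pyridine ring. The carbon beside N4 links to a ring carbon lying between N1 and an oxygen. Beyond N1 comes a carbon with a pair of methyl groups, then a methylene that returns to the oxygen. The ligands of Pd3 at the start include a pyridine-oxazoline. The complex bears a single positive charge overall, and no counterion was included.

A: What happens to this complex?

B: What happens here is the loss of a beta hydrogen from a cationic palladium alkyl to the metal. In the drawing Pd3-H6 forms while C6-H6 breaks; C6 joins Pd3 as part of the bound alkene.

A: The drawing leaves some things open. Does anything hold H6 before it moves?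

B: At the start H6 and C6 are held by Pd3 in an agostic contact, which the drawing leaves out.

A: And which atoms face each other across the metal?

B: On Pd3, C5 lies opposite N4 at the start and the former H6 opposite N1 at the end; rearranged forms were not examined.

A: How far does H6 travel?

B: C6-H6 is 1.19 Å at the start and 1.71 Å in the transition state. At the transition state Pd3-H6 is 1.54 Å, at the end 1.51 Å.

A: What do the carbons do meanwhile?

B: C5-C6 is 1.49 Å at the start, 1.40 Å at the saddle and 1.37 Å at the end. Pd3-C6 passes from 2.28 Å at the start to 2.21 Å at the saddle. Pd3-C5 moves from 1.98 Å at the start to 2.08 Å in the transition state and to 2.20 Å at the end.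

A: And the nitrogens on the metal?

B: Pd3-N4 is 2.19 Å at the start, 2.14 Å in the transition state and 2.10 Å at the end. At the start Pd3-N1 is 2.06 Å, at the transition state 2.15 Å, at the end 2.20 Å.

A: What stands behind the energies?

B: OrbMol v2 approximates ωB97M-V/def2-TZVPD, and a small network taught at this level on like steps corrected its electronic energies. Electronic energies contain no zero-point energy, and a hydrogen moves in this step.

A: Then give me the energies.

B: Numbers mean gas-phase electronic energy, measured from the starting minimum. The hydrogen shift takes a climb of 5.0 kcal/mol to the saddle point. The barrier belongs to one initial conformer.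

A: How do the two ends compare?

B: The end minus the start comes to 0.1 kcal/mol, and the two count as level.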